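What could the forecaster see, and what could it not? It had the drawn structures, the bonds that change, the level and the medium. It had no number from the calculation: no energy, no distance, no bond order. The step as drawn is `C[n:7]1[n:2][c:6](-c2ccccc2F)[o:4][c:8]1=O>>C[N-:7][N+:2]#[C:6]c1ccccc1F.O=[C:8]=[O:4]`. As drawn, from left to right, this step is a loss of carbon dioxide from a 1,3,4-oxadiazol-2(3H)-one to a nitrile imine.

Read the left side atom by atom. It holds a five-membered ring. Its atoms run N7, N2, C6, O4, C8, and C8 closes back on N7. N7 carries a methyl group, C6 carries the aryl ring with its ortho fluorine, and C8 carries the exocyclic oxygen of the carbonyl group. On the right side the ring is gone: C8 and O4 leave as carbon dioxide, while C6, N2 and N7 stay in one open chain with the aryl ring and the methyl group at its two ends. Two bonds break on the way, C6-O4 and N7-C8.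

From that much, what can a forecast reach? Three things have to be settled: how high the climb is, what length each breaking bond reaches, and where along the path the transition state stands. The forecaster reasoned that opening the ring to a reactive nitrile imine should be strongly uphill. It reasoned that the two carbonyl-type bonds of carbon dioxide would pay back part of that cost. The forecaster guessed a figure for the barrier from that balance. The forecaster reasoned that products lying above the reactant should put the transition state late on the path. It expected both breaking bonds to be stretched there. The forecaster expected C6-O4 to be the longer of the two, since the aryl group on C6 should stabilize partial positive charge. The forecaster reasoned that N7-C8 should stay shorter, since a negative charge on nitrogen would be the less comfortable one to develop.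

Each of these needs a number, and each number needs its terms. Those terms come first: the level is ωB97X-D/def2-TZVP//B3LYP-D3(BJ)/def2-SVP in the gas phase and the energies are given in electronic energy, unless something else is named; a barrier is counted from the minimum at the reactant end of the path. Is there one saddle point on the way, or several? The path has a single stage, and the transition state has a single imaginary frequency of 212i cm-1. How high does the energy stand at that point? The calculation arrives at a barrier in electronic energy above the minimum at the reactant end of the path at ωB97X-D/def2-TZVP//B3LYP-D3(BJ)/def2-SVP in the gas phase that comes to 57.8 kcal/mol. The blind forecast of 38.0 kcal/mol for the barrier in electronic energy above the minimum at the reactant end of the path at ωB97X-D/def2-TZVP//B3LYP-D3(BJ)/def2-SVP in the gas phase was 19.8 kcal/mol too low. And what does the other end of the path ask for? Next comes a 44.1 kcal/mol reaction energy in electronic energy between the minima at the two ends of the path at ωB97X-D/def2-TZVP//B3LYP-D3(BJ)/def2-SVP in the gas phase.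

The distances follow, and a stretched bond means something only beside its starting value. The ring starts out with a C6-O4 distance of 1.37 Å at the reactant end of the path. The optimised structure has a C6-O4 distance of 2.47 Å at the transition state. The forecast of 1.98 Å for C6-O4 was 0.49 Å too short. The other breaking bond needs the same pair of values. Here the ring has an N7-C8 distance of 1.37 Å at the reactant end of the path. The saddle structure of the calculation shows an N7-C8 distance of 1.66 Å at the transition state. The forecast of 1.76 Å for N7-C8 was 0.10 Å too long, which counts as a hit.

A distance says how far two atoms stand apart; how much bond remains is a separate question. Bond orders are Wiberg bond orders in the IAO basis and charges are IAO charges, at B3LYP-D3(BJ)/def2-SVP. The computed structure keeps a bond order of 0.11 for C6-O4 at the transition state and a bond order of 0.62 for N7-C8. What of the bonds that stay? There the structure has a bond order of 2.21 for C6-N2, a bond order of 1.58 for C8-O4 and a bond order of 1.27 for N2-N7. Which motion carries the molecule over the saddle point? C6-O4 makes up 73% of the stretching of the two breaking bonds in the imaginary mode, and N7-C8 makes up 27% of the stretching of the two breaking bonds in the imaginary mode. Does charge move onto the oxygen that parts from the aryl-bearing carbon? For O4 the comparison is a charge of -0.31 e on O4 at the reactant end of the path against a charge of -0.53 e on O4 at the transition state.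

One question remains: how far have the bonds come on their way to the products? C6-O4 has covered 89% of the way to its product bond order, and N7-C8 has covered 47% of the way to its product bond order. The two breaking bonds have made 68% of their change in bond order on average. The blind forecast that the transition state would be late holds: this is a late transition state.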